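The drawing `[CH3:5][OH:9].CC(=O)OC[C:8](C(F)F)=[O:3]>>[CH2:5]=[O:9].CC(=O)OC[C@@H:8](C(F)F)[OH:3]` puts a difluoromethyl group and an acetoxymethyl group on the carbonyl carbon C8 of one molecule, and a hydroxyl group and three hydrogens on C5 of the other. As drawn, from left to right, this step is an uncatalysed transfer of two hydrogens from an alcohol to a carbonyl group. The alcohol is methanol, `[CH3:5][OH:9]`; its oxygen O9 carries H9, and H5 is one of the three hydrogens on C5. The carbonyl compound is a ketone, `CC(=O)OC[C:8](=[O:3])C(F)F`, with O3 double-bonded to C8; the oxygen on the methylene group next to C8 belongs to an acetate ester. Two bonds break, H5-C5 and O9-H9, and two form, H5-C8 and H9-O3. Of the two hydrogens, H5 is bound to carbon at both ends of the step and H9 to oxygen at both ends. C5-O9 rises to a double bond, and C8-O3 drops to a single bond. New on the right are formaldehyde, `[CH2:5]=[O:9]`, and the secondary alcohol `CC(=O)OC[C@H:8]([OH:3])C(F)F`, in which C8 now bears the former H5 and a hydroxyl group and is a stereocentre, drawn as one enantiomer. Measured from the separated molecules, the two barriers share one level, B3LYP-D3(BJ)/def2-SVP in the gas phase, which also gave geometries and harmonic frequencies; in this class two molecules meet at the saddle point. No vibration is ever at rest; what all of them keep at absolute zero is the zero-point energy, and its change enters the barrier. This step's barrier is 17.3 kcal/mol in electronic energy and 15.0 kcal/mol with zero-point energy: a correction of -2.3 kcal/mol. In the 131 steps counted for this class the median correction is -2.4 kcal/mol, four in five from -2.9 kcal/mol to -2.0 kcal/mol; this step's correction lies inside that range. With 2.4 kcal/mol taken off, the electronic barrier met the barrier with zero-point energy within 0.5 kcal/mol in at least four of five counted steps; the same serves for a further step of the class. Applied here the rule yields 14.9 kcal/mol, the calculation 15.0 kcal/mol; that leaves 0.1 kcal/mol, which is inside the margin.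

How often such an estimate holds was counted on some computed cases of the class; for further cases it may hold less often.

On the same geometries the more reliable ωB97M-V/def2-TZVP gives this step an electronic barrier of 27.9 kcal/mol.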